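The 3-cyanophenyl member: `N#Cc1cccc([C:9]2=[CH:3][CH2:4][CH2:8]2)c1>>N#Cc1cccc([C:9]([CH:3]=[CH2:4])=[CH2:8])c1`. The difluoromethyl member: `FC(F)[C:9]1=[CH:3][CH2:4][CH2:8]1>>FC(F)[C:9]([CH:3]=[CH2:4])=[CH2:8]`.

Taken from left to right as drawn, the one reaction is an electrocyclic ring opening of a cyclobutene and so is the other.

One change separates the two drawings: the group on C9, a 3-cyanophenyl ring in the 3-cyanophenyl member and a difluoromethyl group in the difluoromethyl member. Left-hand side of each: a four-membered carbon ring holding one double bond, with the group on one of the two doubly bonded carbons. Right-hand side of each: an open chain of four carbons with two double bonds, the group on an inner carbon. The bond changes are identical in the two members, so one list will do. C4-C8 breaks, which opens the ring. C3-C9 drops to a single bond. C4-C3 rises to a double bond, and so does C9-C8. Now the group, on each side. C9 is itself one of the atoms whose bonds change, and the group sits directly on it, left and right alike. In the difluoromethyl member, the carbon bonded to C9 carries the two fluorines. In the 3-cyanophenyl member, a benzene ring carbon is bonded to C9, and the cyano group stands meta to that bond, further off from the changing atoms.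

Right-hand side less left-hand side, taken between the reactant and the product, each at its lowest located minimum: that is either member's reaction energy; the structures of reactants and products were optimised once, in the gas phase, and both media use them; the four reaction energies are electronic energies, computed at B3LYP-D3(BJ)/def2-SVP; which member has the lower, that is the more negative, reaction energy is said only for differences above 1.0 kcal/mol. The 3-cyanophenyl member's reaction energy in the gas phase amounts to -5.9 kcal/mol, the difluoromethyl member's to -9.9 kcal/mol, so that the difluoromethyl member lies 4.0 kcal/mol lower. For the reaction energy in a conductor-like polarizable continuum model of toluene the calculation returns -6.1 kcal/mol for the 3-cyanophenyl member and -10.0 kcal/mol for the difluoromethyl member: a difference of 3.9 kcal/mol, and the difluoromethyl member lies lower. The difluoromethyl member's reaction energy less the 3-cyanophenyl member's equals the energy of an exchange on paper, in which the difluoromethyl member's reaction runs forwards and the 3-cyanophenyl member's backwards. The 3-cyanophenyl member's reaction energy shifts by -0.2 kcal/mol between the gas phase and the conductor-like model of toluene; the difluoromethyl member's shifts by -0.1 kcal/mol: the difference goes from -4.0 kcal/mol to -3.9 kcal/mol, a change of 0.1 kcal/mol. The count for this class covers 177 pairs built from 120 reactions: by size, reaction energies shift by 0.4 kcal/mol in the median and differences change by 0.2 kcal/mol; eight in ten differences change by no more than 0.4 kcal/mol; ranking is possible in the gas phase for 114 pairs: in the conductor-like model of toluene the ranking comes out the same in 108, opposite in none, too close to call in 6; that count includes this pair. For one more pair from the class, no correction is applied: the difference in the gas phase is taken over in the conductor-like model of toluene, and eight times out of ten that misses by 0.4 kcal/mol or less; of the 114 ranked pairs the ranking survives in 108; one reaction energy alone shifts by 0.4 kcal/mol in the median, at least double the 0.2 kcal/mol of a difference; agreement between the two settings is counted; the accuracy of the continuum model is a separate matter. For this pair the rule is off by 0.1 kcal/mol, a miss within the 0.4 kcal/mol that covers eight pairs in ten; the difluoromethyl member stays the lower member, in the gas phase and in the conductor-like model of toluene.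

How often such an estimate holds was counted on some computed cases of the class; for further cases it may hold less often.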